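`CCOC(=O)[C:3]#[N+:2][S-:8].FC(F)(F)[C:4]#[CH:9]`

Study notes on one cycloaddition step. The ester group sits on C3, and N2 stands next to it with S8 at the end of the chain. N2 carries the formal positive charge and S8 the formal negative one. On the other partner the trifluoromethyl group sits on C4, and its neighbour C9 carries a hydrogen.

As drawn: `CCOC(=O)[C:3]#[N+:2][S-:8].FC(F)(F)[C:4]#[CH:9]>>CCOC(=O)[c:3]1[n:2][s:8][c:4](C(F)(F)F)[cH:9]1`.

As drawn, from left to right, this step is a 1,3-dipolar cycloaddition of a nitrile sulfide to an alkyne.

Two bonds form, C3-C9 and S8-C4. C3-N2 and C9-C4 are drawn as triple bonds on the left and stand in the ring on the right. The product holds a five-membered ring.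

The forecaster reasoned that the ester group would pull electron density from the dipole carbon and that the trifluoromethyl group would do the same to the alkyne. Two electron-poor partners should be a poor match, and that should push the barrier up. Against that, a nitrile sulfide should be an intrinsically reactive dipole with weak bonding to its terminal sulfur, so the saddle point should come early with little distortion. One would expect a strong release of energy on the way to the product, since a high-energy dipole should end as an aromatic ring. The forecaster judged that a sulfur-carbon bond would give back less than a carbon-oxygen bond, but it reasoned that the high starting point of the dipole would keep the release large.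

Now the height of the saddle point. Unless something else is named, an energy here is an electronic energy at ωB97M-V/def2-TZVP on geometries from B3LYP-D3(BJ)/def2-SVP in the gas phase, and a barrier is counted from the complex of the two partners.

The calculation finds a barrier of 8.5 kcal/mol in electronic energy above the complex of the two partners at ωB97M-V/def2-TZVP//B3LYP-D3(BJ)/def2-SVP in the gas phase. The blind forecast of 13.5 kcal/mol for the barrier in electronic energy above the complex of the two partners at ωB97M-V/def2-TZVP//B3LYP-D3(BJ)/def2-SVP in the gas phase was 5.0 kcal/mol too high.

With zero-point energy added, the step has a barrier of 8.5 kcal/mol in electronic energy with zero-point energy above the complex of the two partners at ωB97M-V/def2-TZVP//B3LYP-D3(BJ)/def2-SVP in the gas phase. Going from electronic energy to electronic energy with zero-point energy at B3LYP-D3(BJ)/def2-SVP in the gas phase moves the barrier, counted from the complex of the two partners, by 0.0 kcal/mol, which counts as about the same.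

Next on the ladder is enthalpy. The enthalpy of activation is the heat taken up at constant pressure in going from the complex to the saddle point. Here it comes to a barrier of 7.6 kcal/mol in enthalpy above the complex of the two partners at ωB97M-V/def2-TZVP//B3LYP-D3(BJ)/def2-SVP in the gas phase. Going from electronic energy to enthalpy at B3LYP-D3(BJ)/def2-SVP in the gas phase moves the barrier, counted from the complex of the two partners, by 0.9 kcal/mol, which counts as about the same.

Free energy comes next, with every mode harmonic, and the step stands at a barrier of 10.8 kcal/mol in free energy (harmonic, 1 atm) above the complex of the two partners at ωB97M-V/def2-TZVP//B3LYP-D3(BJ)/def2-SVP in the gas phase. Going from electronic energy to free energy (harmonic, 1 atm) at B3LYP-D3(BJ)/def2-SVP in the gas phase raises the barrier, counted from the complex of the two partners, by 2.3 kcal/mol.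

With the low modes treated after Grimme, the figure is a barrier of 9.7 kcal/mol in free energy (low modes after Grimme, 1 atm) above the complex of the two partners at ωB97M-V/def2-TZVP//B3LYP-D3(BJ)/def2-SVP in the gas phase. Going from electronic energy to free energy (low modes after Grimme, 1 atm) at B3LYP-D3(BJ)/def2-SVP in the gas phase raises the barrier, counted from the complex of the two partners, by 1.2 kcal/mol.

The molar standard state comes with a barrier of 10.8 kcal/mol in free energy (harmonic, 1 M) above the complex of the two partners at ωB97M-V/def2-TZVP//B3LYP-D3(BJ)/def2-SVP in the gas phase. Keeping that state and the Grimme low modes, the step has a barrier of 9.7 kcal/mol in free energy (low modes after Grimme, 1 M) above the complex of the two partners at ωB97M-V/def2-TZVP//B3LYP-D3(BJ)/def2-SVP in the gas phase.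

Last comes where the step leads. The path ends in a reaction energy in electronic energy between the minima at the two ends of the path at ωB97M-V/def2-TZVP//B3LYP-D3(BJ)/def2-SVP in the gas phase that comes to -93.6 kcal/mol. The same two minima have a reaction energy in electronic energy between the minima at the two ends of the path at B3LYP-D3(BJ)/def2-SVP in the gas phase that comes to -83.0 kcal/mol. The blind forecast of -63.0 kcal/mol for the reaction energy in electronic energy between the minima at the two ends of the path at ωB97M-V/def2-TZVP//B3LYP-D3(BJ)/def2-SVP in the gas phase was 30.6 kcal/mol too high.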